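Start with what the forecaster could see, and what it could not. It saw the structures, the bonds that change, the level, the medium and what was asked, and it saw no number of the calculation. You can stand in the same place, so look at the reaction: `CCCC[S:2]C.C=CC[CH2:4][Cl:6]>>C=CC[CH2:4][S@@+:2](C)CCCC.[Cl-:6]`

The step drawn here, read from left to right, is a bimolecular alkylation of a sulfide by an alkyl halide to a sulfonium salt. Partner A is `CCCC[S:2]C`, which bears S2, and partner B is `C=CC[CH2:4][Cl:6]`, which bears C4 and Cl6.

What can you read off the drawing? S2 carries a butyl chain and a methyl group. C4 is a methylene end that bears Cl6, and one further methylene joins it to the alkene at the far end of the chain. S2-C4 forms and C4-Cl6 breaks. Two neutral molecules go in, and a positive sulfur and a chloride anion come out.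

Now follow the forecaster. The forecaster reasoned that sulfur would attack C4 as a neutral, moderately good nucleophile. It judged that the two unbranched groups on sulfur should hinder this attack only mildly. The forecaster reasoned that the alkene would act as an ordinary alkyl substituent at its remove from C4. It judged chloride a decent but imperfect leaving group.

And how high should the barrier be? The forecaster argued that two neutral partners would have to create charge on the way up. It reasoned that the medium would make up for that charge only in part. Then the forecaster guessed a single figure for the barrier.

What about the lengths? The forecaster assumed ordinary single-bond lengths as the starting point for both bonds, and it reasoned that each partial bond would be stretched by a like proportion. It guessed one length for S2-C4 and one for C4-Cl6. Where should the transition state lie along the path? The forecaster concluded that it would be central.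

Now turn to the calculation, and take the path as a whole. The path runs in one stage, and its transition state has a single imaginary frequency of 391i cm-1. S2-C4 makes up 48% of the stretching of the two forming and breaking bonds in the imaginary mode, and C4-Cl6 makes up 52% of the stretching of the two forming and breaking bonds in the imaginary mode.

Take S2-C4, the new bond. In the optimised structures you find S2-C4 at 1.85 Å at the product end of the path and S2-C4 at 2.56 Å at the transition state. The forecast of 2.45 Å for S2-C4 came out 0.11 Å too short, which counts as a hit.

Now take C4-Cl6, the bond that breaks. The computed path gives C4-Cl6 at 1.84 Å at the reactant end of the path and C4-Cl6 at 2.38 Å at the transition state. The forecast of 2.35 Å for C4-Cl6 came out 0.03 Å too short, which counts as a hit.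

Lengths are one measure, so how far have the bonds come by a second one? You need a definition here: by bond order is meant the Wiberg bond order in the IAO basis, by charge the IAO charge, at B3LYP-D3(BJ)/ma-def2-SVP (with p functions on hydrogen). The computed structure carries S2-C4 with a bond order of 0.35 at the transition state and C4-Cl6 with a bond order of 0.45. S2-C4 has covered 36% of the way to its product bond order, and C4-Cl6 has covered 54% of the way to its product bond order. On average the two forming and breaking bonds stand at 45% of their change in bond order. The blind forecast that the transition state would be central holds: this is a central transition state.

Where does the charge sit? Look at each atom at both places. The calculation places 0.02 e on S2 at the reactant end of the path and 0.23 e on S2 at the transition state. For the leaving atom you can set -0.19 e on Cl6 at the reactant end of the path beside -0.65 e on Cl6 at the transition state. Between them stands C4, with -0.19 e on C4 at the reactant end of the path and -0.09 e on C4 at the transition state. Counted by molecule, partner A has given up 0.28 e of charge at the transition state, and partner B has taken up 0.28 e of charge at the transition state.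

Which pair of orbitals lies closer? The gap from the HOMO of partner A to the LUMO of partner B at B3LYP-D3(BJ)/ma-def2-SVP (with p functions on hydrogen), 5.9 eV, is smaller than the gap from the HOMO of partner B to the LUMO of partner A at B3LYP-D3(BJ)/ma-def2-SVP (with p functions on hydrogen), 7.6 eV.

Now come the energies, and here is how they are counted: the level is ωB97M-V/def2-TZVP//B3LYP-D3(BJ)/ma-def2-SVP (with p functions on hydrogen) in a conductor-like polarizable continuum model of acetonitrile and the energies are given in electronic energy, unless something else is named; a barrier is counted from the complex of the two partners; the geometries were optimised in that medium too.

What does it cost each molecule to take up its shape at the top of the climb? The electronic distortion energy of partner A at B3LYP-D3(BJ)/ma-def2-SVP (with p functions on hydrogen) in a conductor-like polarizable continuum model of acetonitrile, 0.8 kcal/mol, is smaller than that of partner B, 24.5 kcal/mol. The 0.8 kcal/mol of electronic energy to distort partner A, the 24.5 kcal/mol of electronic energy to distort partner B and the electronic interaction energy of -13.1 kcal/mol between them add up to the barrier of 12.2 kcal/mol in electronic energy above the separated molecules at B3LYP-D3(BJ)/ma-def2-SVP (with p functions on hydrogen) in a conductor-like polarizable continuum model of acetonitrile.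

How do the two ends of the path compare? Here you find a -5.5 kcal/mol reaction energy in electronic energy between the minima at the two ends of the path at ωB97M-V/def2-TZVP//B3LYP-D3(BJ)/ma-def2-SVP (with p functions on hydrogen) in a conductor-like polarizable continuum model of acetonitrile.

One question remains, the height of the climb itself, and the calculation has a barrier in electronic energy above the complex of the two partners at ωB97M-V/def2-TZVP//B3LYP-D3(BJ)/ma-def2-SVP (with p functions on hydrogen) in a conductor-like polarizable continuum model of acetonitrile that comes to 23.3 kcal/mol. The blind forecast of 24.0 kcal/mol for the barrier in electronic energy above the complex of the two partners at ωB97M-V/def2-TZVP//B3LYP-D3(BJ)/ma-def2-SVP (with p functions on hydrogen) in a conductor-like polarizable continuum model of acetonitrile came out 0.7 kcal/mol too high, which counts as a hit.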